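Same in both reactions: the partner `CC(C)=NCC#N`, the atoms that react and the kind of ring that comes out. The hydrogen member as drawn: `[CH:5]#[N+:4][S-:8].C[C:7](C)=[N:9]CC#N>>C[C:7]1(C)[S:8][N:4]=[CH:5][N:9]1CC#N`. Two bonds form, C5-N9 and S8-C7. N9-C7 drops to a single bond, and C5-N4, triple in the drawing of the reactant, is double in the drawing of the product. The product `CC1(C)SN=CN1CC#N` has a five-membered ring, and so does `CC1(C)SN=C(C(F)F)N1CC#N`.

What is changed is the group on C5: a hydrogen in `[CH:5]#[N+:4][S-:8]`, a difluoromethyl group in `FC(F)[C:5]#[N+:4][S-:8]`. C5 gains a bond in this step, so the change sits directly on a reacting atom. S8, the other end of that molecule, is two bonds away from C5, through N4.

Open questions for later me. What does this swap do to the barrier? How far has each new bond come at each transition state? How evenly do the two change? Where does each reaction end?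

Energies need a convention: the level is ωB97M-V/def2-TZVP//B3LYP-D3(BJ)/def2-SVP in the gas phase and the energies are given in electronic energy, unless something else is named; a barrier is counted from the separated molecules. On the barrier, the calculation is plain: from the hydrogen member to the difluoromethyl member the barrier in electronic energy above the separated molecules at ωB97M-V/def2-TZVP//B3LYP-D3(BJ)/def2-SVP in the gas phase goes down by 6.2 kcal/mol, from 6.7 kcal/mol to 0.5 kcal/mol.

Now the two transition states, and for those, the bond orders are of Wiberg's kind, in the IAO basis, at B3LYP-D3(BJ)/def2-SVP. As a position on the path, the transition state is early in both members.

Take the bond on the atom that carries the group, C5-N9, along with the mean over both forming bonds. Here the two members are about the same in the mean share of their change in bond order that the two forming bonds have made and the share of its change in bond order that C5-N9 has made, all at the transition state.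

Then the bond at the far end. S8-C7 is the new bond that closes the ring. How far has it come in each member? In the computed structures, the share of its change in bond order that S8-C7 has made at the transition state of the difluoromethyl member, 10%, is smaller than that at the transition state of the hydrogen member, 17%. Inside the difluoromethyl structure, the two forming bonds can be set against each other: at the transition state of the difluoromethyl member, S8-C7 is less advanced than C5-N9.

How evenly do the two bonds change in each member? For that there is one number apiece: the synchronicity at the transition state of the hydrogen member, 0.75, is larger than that at the transition state of the difluoromethyl member, 0.54.

Where does each reaction end? Counting from the separate molecules to the ring, the reaction energy in electronic energy between the separate, relaxed molecules of the two sides at ωB97M-V/def2-TZVP//B3LYP-D3(BJ)/def2-SVP in the gas phase for the hydrogen member, -46.9 kcal/mol, is higher than that for the difluoromethyl member, -53.3 kcal/mol.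

One last pair of barriers to keep next to the pair above, for comparing the two by eye: the barrier in electronic energy above the separated molecules at B3LYP-D3(BJ)/def2-SVP in the gas phase for the hydrogen member, 0.9 kcal/mol, is higher than that for the difluoromethyl member, -6.3 kcal/mol.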